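The ylide `C/[N+:8]([CH2-:6])=[CH:9]\[C:4](C)=O` has two carbon termini, both bonded to N8, which also bears a methyl group. C6 is a bare methylene end, whereas C9 carries one hydrogen and an acetyl group, attached through C4. The alkyne `COC[C:1]#[CH:3]` is unsymmetrical as well: C3 bears only hydrogen, and C1 bears a methoxymethyl group. Each reacting molecule therefore offers one substituted and one unsubstituted carbon. Two new carbon-carbon bonds must form, and a five-membered ring containing one nitrogen closes. The fork lies in which alkyne carbon meets which ylide terminus.

The substituted carbon at unsubstituted carbon path is drawn as `C/[N+:8]([CH2-:6])=[CH:9]\[C:4](C)=O.COC[C:1]#[CH:3]>>COC[C:1]1=[CH:3][C@@H:9]([C:4](C)=O)[N:8](C)[CH2:6]1`. Here C9-C3 and C6-C1 form. In its product, `COC[C:1]1=[CH:3][C@@H:9]([C:4](C)=O)[N:8](C)[CH2:6]1`, the acetyl-bearing ring carbon C9 is bonded to C3, and the methoxymethyl-bearing C1 is bonded to C6. The substituted carbon at substituted carbon path is drawn as `C/[N+:8]([CH2-:6])=[CH:9]\[C:4](C)=O.COC[C:1]#[CH:3]>>COC[C:1]1=[CH:3][CH2:6][N:8](C)[C@H:9]1[C:4](C)=O`. Here C9-C1 and C6-C3 form. In its product, `COC[C:1]1=[CH:3][CH2:6][N:8](C)[C@H:9]1[C:4](C)=O`, C9 is bonded directly to C1, and the acetyl and methoxymethyl groups stand on neighbouring ring carbons. Both products are isomers, each with N8 and its methyl group in the ring and a double bond between C1 and C3.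

The forecaster reasoned that C6 would be the more nucleophilic end of the ylide. It thought that the acetyl group would delocalize negative charge from C9 onto its oxygen, and that C9 would be the less nucleophilic end. From the structures one would expect attack of C6 at C3 to be the easiest approach, since C3 bears only hydrogen. The electron density developing on C1 should then gain some stabilization from the methoxymethyl group, which was expected to be mildly electron-withdrawing through its oxygen. The price would be acetyl and methoxymethyl groups on adjacent ring carbons, and the forecaster judged that contact to be a secondary penalty. The other pairing would keep those groups apart, but it would force the methylene end onto C1, the less electrophilic alkyne carbon. The forecaster expected that this would cost more than the relief returned. The forecaster expected that the substituted carbon at substituted carbon path would have the lower barrier.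

Unless something else is named, an energy here is an electronic energy at ωB97M-V/def2-TZVP on geometries from B3LYP-D3(BJ)/def2-SVP in the gas phase and a barrier is counted from the separated molecules. The blind forecast that the substituted carbon at substituted carbon path would have the lower barrier does not hold: the barrier in electronic energy above the separated molecules at ωB97M-V/def2-TZVP//B3LYP-D3(BJ)/def2-SVP in the gas phase on the substituted carbon at substituted carbon path, 3.0 kcal/mol, and that on the substituted carbon at unsubstituted carbon path, 3.5 kcal/mol, are about the same.

How far have the new bonds come at each saddle point? By bond order is meant the Wiberg bond order in the IAO basis, at B3LYP-D3(BJ)/def2-SVP. Where C9 meets C3, C9-C3 at the transition state of the substituted carbon at unsubstituted carbon path, 2.45 Å, is longer than C6-C1, 2.33 Å. C9-C3 has covered 22% of the way to its product bond order at the transition state of the substituted carbon at unsubstituted carbon path, and C6-C1 has covered 26% of the way to its product bond order. On the progress of this pair, at the transition state of the substituted carbon at unsubstituted carbon path, C6-C1 and C9-C3 are about equally far along.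

The other pairing comes next. Where C9 meets C1, C6-C3 at the transition state of the substituted carbon at substituted carbon path, 2.26 Å, is shorter than C9-C1, 2.56 Å. C9-C1 has covered 18% of the way to its product bond order at the transition state of the substituted carbon at substituted carbon path, and C6-C3 has covered 28% of the way to its product bond order. For the place of the saddle point along the reaction coordinate, the transition state is early in both paths.

Now the two barriers can be set side by side. In the calculation, the barrier in electronic energy above the separated molecules at ωB97M-V/def2-TZVP//B3LYP-D3(BJ)/def2-SVP in the gas phase of the substituted carbon at unsubstituted carbon path and that of the substituted carbon at substituted carbon path lie 0.5 kcal/mol apart, which counts as about the same. The substituted carbon at substituted carbon path and the substituted carbon at unsubstituted carbon path lie too close to name a winner.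

How do the two ring closures compare overall? For the isomeric products, the reaction energy in electronic energy between the separate, relaxed molecules of the two sides at ωB97M-V/def2-TZVP//B3LYP-D3(BJ)/def2-SVP in the gas phase on the substituted carbon at substituted carbon path, -77.1 kcal/mol, and that on the substituted carbon at unsubstituted carbon path, -76.4 kcal/mol, are about the same.

The same two saddle points come with a second pair of values. One of them is a 0.8 kcal/mol barrier in electronic energy above the separated molecules at B3LYP-D3(BJ)/def2-SVP in the gas phase on the substituted carbon at unsubstituted carbon path. The other is a -0.2 kcal/mol barrier in electronic energy above the separated molecules at B3LYP-D3(BJ)/def2-SVP in the gas phase on the substituted carbon at substituted carbon path.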